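`N#CC[C:1](=[CH2:5])[CH2:3][O:4][S@:9](=O)c1ccccc1`

A: Start with the ring of five reacting atoms, C5, C1, C3, O4 and S9, in the cyanomethyl member: `N#CC[C:1](=[CH2:5])[CH2:3][O:4][S@:9](=O)c1ccccc1>>N#CC[C:1]([CH2:5][S:9](=O)(c1ccccc1)=[O:4])=[CH2:3]`.

B: What happens around that ring?

A: C5-S9 forms and C3-O4 breaks. C5-C1 drops to a single bond, C1-C3 rises to a double bond, and O4-S9 rises to a double bond.

B: And the other member?

A: The cyanomethyl reactant is `[CH2:5]=[C:1](CC#N)[CH2:3][O:4][S@:9](=O)c1ccccc1`, and the methoxy reactant is `[CH2:5]=[C:1]([CH2:3][O:4][S@:9](=O)c1ccccc1)OC`. The phenyl ring on S9, the oxygen on S9 and the methylene ends C3 and C5 stand in both. The one change is the group on C1.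

B: Where does that group sit relative to the reacting atoms?

A: Directly on C1, a ring atom that lies between C5 and C3 and is bonded to both.

B: Two questions, then. What does the change do to the barrier, and which of the two bonds differs at the transition state?

A: For the energies, what follows is electronic energy at ωB97M-V/def2-TZVP on geometries from B3LYP-D3(BJ)/def2-SVP in the gas phase, with each barrier counted from the reactant at its lowest located minimum, wherever nothing else is named. Going from the methoxy member to the cyanomethyl member lowers the barrier in electronic energy above the reactant at its lowest located minimum at ωB97M-V/def2-TZVP//B3LYP-D3(BJ)/def2-SVP in the gas phase by 4.7 kcal/mol, from 42.5 kcal/mol to 37.8 kcal/mol.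

B: Take the forming bond. How far has C5-S9 come in each member?

A: On the measure used here, the bond orders are of Wiberg's kind, in the IAO basis, at B3LYP-D3(BJ)/def2-SVP. In the calculation, the share of its change in bond order that C5-S9 has made at the transition state of the cyanomethyl member, 35%, is larger than that at the transition state of the methoxy member, 25%.

B: And the breaking bond, C3-O4?

A: Computed side by side, the two members are about the same in the mean share of their change in bond order that the two forming and breaking bonds have made and the share of its change in bond order that C3-O4 has made, all at the transition state. At the transition state of the methoxy member, C5-S9 is less advanced than C3-O4. C3-O4 is further along than C5-S9 at the transition state of the cyanomethyl member.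

B: How evenly do the two bonds change?

A: The optimised structures give this contrast: the synchronicity at the transition state of the cyanomethyl member, 0.73, is larger than that at the transition state of the methoxy member, 0.57.

B: Where on the path does the saddle point stand, and where does the step end?

A: Along the computed path, the transition state is central in both members. At the far end of the step, the reaction energy in electronic energy between the reactant and the product, each at its lowest located minimum at ωB97M-V/def2-TZVP//B3LYP-D3(BJ)/def2-SVP in the gas phase for the methoxy member, -11.7 kcal/mol, and that for the cyanomethyl member, -12.5 kcal/mol, are about the same.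

B: What does the method used for the geometries give for the two barriers?

A: There, the barrier in electronic energy above the reactant at its lowest located minimum at B3LYP-D3(BJ)/def2-SVP in the gas phase for the cyanomethyl member, 37.4 kcal/mol, is lower than that for the methoxy member, 39.6 kcal/mol.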